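The forecaster judged the ring poorly activated on seeing the reaction `c1([C@@H](C(=O)OCC)c2ccc(C3(COC3)NC(=O)c3cc4c(ccc([c:6]4[Cl:3])Cl)n3C)cc2)cnccc1.[n-:4]1cccc1>>c1ccncc1[C@@H](C(OCC)=O)c1ccc(cc1)C1(COC1)NC(=O)c1cc2c(ccc(Cl)[c:6]2-[n:4]2cccc2)n1C.[Cl-:3]`. The drawing shows an attack by an anion at an aromatic carbon that bears a halogen. In the substrate, Cl3 stands on C6, a carbon of the benzene half of the indole, and a second chlorine stands on the neighbouring ring carbon. In the product, that second chlorine remains in place and N4 of the pyrrolide stands on C6. The bond C6-N4 forms and the bond C6-Cl3 breaks in the same step, while the ester group and the pyridine ring appear unchanged on both sides.

The forecaster argued that the indole nitrogen fed electron density into the benzene ring. It reasoned that the carboxamide could only weakly stabilise negative charge at C6. The forecaster thought the only real help came from the neighbouring chlorine and from the amide-bearing ring. With so little stabilisation, no persistent addition intermediate was expected, and the forecaster pictured a single displacement. The forecaster judged the pyrrolide a fairly weak nucleophile because its charge was spread around its ring. It assumed that the anion would first bind to the amide hydrogen or to the acidic hydrogen next to the ester. That binding would have to be given up, at least in part, and this should add to the barrier. The forecaster expected C6-Cl3 to be clearly stretched from its normal length, since chloride would leave in concert from an unactivated ring. It also expected C6-N4 to be fairly advanced, because the poor ring would need strong engagement from the nitrogen before chloride was expelled.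

OrbMol v2 (a neural network potential) gave both geometries and energies. Counting starts at the partners' complex, with gas-phase electronic energy. For this step, the calculation arrives at a barrier of 25.2 kcal/mol. The blind forecast of 30.0 kcal/mol for the barrier ended up 4.8 kcal/mol too high. The two sides of the step differ by a reaction energy that comes to -40.8 kcal/mol between the path's two minima, where the products lie together as one complex. Only one starting conformer and arrangement of the partners was followed.

The geometry comes next. GFN2-xTB supplied both the charges and the Wiberg bond orders. The saddle point carries C6-N4 with a bond order of 0.40 at the transition state beside C6-Cl3 with a bond order of 0.92. For the bond that breaks, the reactant has C6-Cl3 of length 1.73 Å in the path's first minimum, and the saddle point has C6-Cl3 at 1.77 Å at the transition state. The guess of 2.15 Å for C6-Cl3 was 0.38 Å too long. For the bond that forms, the product shows C6-N4 measuring 1.41 Å at the path's product end, and the saddle point shows C6-N4 of length 1.99 Å at the saddle. The forecast of 1.85 Å for C6-N4 was 0.14 Å too short. The potential mimics ωB97M-V/def2-TZVPD. To agree with DFT on like steps, the energy of the saddle point was lowered by three tenths of a kcal/mol.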